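Bonds to account for in `C[S@+:2]([CH2:9][CH:8]=[CH2:5])[CH-:7]c1ccco1>>C[S:2][C@@H:7](c1ccco1)[CH2:5][CH:8]=[CH2:9]`: C5-C7 has to form and C9-S2 has to break. The step drawn here, read from left to right, is a [2,3]-sigmatropic rearrangement of an allylic sulfonium or ammonium ylide.

Notes on the reactant, atom by atom. S2 carries the formal positive charge and three different carbon substituents: a methyl group, the allyl group through its methylene carbon C9, and C7. It is drawn as a stereocentre with a defined configuration. C7 carries the formal negative charge, one hydrogen and a furan ring, a five-membered ring of four carbons and one oxygen, attached through the ring carbon next to that oxygen. Inside the allyl group, C9 is bonded to C8, and C8 is double-bonded to the terminal methylene carbon C5. Reading along the atoms, the chain runs C7, S2, C9, C8, C5, so the two carbons that have to meet are its two ends, with sulfur and two carbons between them. C5 bears two hydrogens and C8 bears one.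

Besides the two bonds at the top, C8-C9 rises to a double bond and C5-C8 drops to a single bond. The product is a neutral molecule with both formal charges gone. Its new carbon-carbon bond, C5-C7, makes C7 the stereocentre, bearing S2, the furan ring, C5 and one hydrogen, while S2 keeps its methyl group and C7 as its two substituents. C9 is the new terminal methylene carbon of the alkene.

Both barriers are electronic energies in the gas phase, counted from the reactant at its lowest located minimum, on geometries from B3LYP-D3(BJ)/def2-SVP. -0.6 kcal/mol: by so much this step's barrier moves from B3LYP/def2-SVP, 4.3 kcal/mol, to B3LYP-D3(BJ)/def2-SVP, 3.7 kcal/mol. For that change the class's median is -0.6 kcal/mol over 31 steps computed alike; eight of ten lie between -1.5 kcal/mol and +0.1 kcal/mol; this step lies inside that span. A next step of this class computed alike: its barrier at B3LYP/def2-SVP plus the class's median, give or take 0.9 kcal/mol, is what to expect at B3LYP-D3(BJ)/def2-SVP: it held in eight of ten or more of these steps. For this step the sum is 3.7 kcal/mol and the barrier at B3LYP-D3(BJ)/def2-SVP 3.7 kcal/mol: 0.0 kcal/mol apart, within the allowance; without the median added the miss is 0.6 kcal/mol; this step is itself among the 31 steps counted. This step's barrier is better taken from ωB97M-V/def2-TZVP, which on the same geometries gives 12.5 kcal/mol.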